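How high is the barrier when `CC[C:2](C)=[C:1]=O` meets `CC(C)[CH:8]=[O:7]`, and how much does that number depend on the level of theory I choose?

Let us begin with the bonds. Two new bonds have to be made, C2-C8 and C1-O7. C2-C1 drops to a single bond, and C8-O7 drops to a single bond. C2 carries its ethyl and methyl groups throughout, C8 carries its isopropyl group and its hydrogen, and C1 keeps its own oxygen as a carbonyl group. The drawn product `CC[C@]1(C)C(=O)O[C@@H]1C(C)C` has a four-membered ring of three carbons and one oxygen.

The saddle point and the minima on both sides were optimised at B3LYP-D3(BJ)/def2-SVP in gas phase, and every other level here is a single point on those structures. That leaves two questions for you. How high is the barrier at each of the other levels? And how large is the shift of each one against the geometry's own level?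

Unless something else is named, an energy here is an electronic energy at B3LYP-D3(BJ)/def2-SVP in the gas phase, and a barrier is counted from the separated molecules. Our starting figure for this step is a barrier of 21.9 kcal/mol in electronic energy above the separated molecules at B3LYP-D3(BJ)/def2-SVP in the gas phase. Swapping the basis set alone gives a barrier of 20.1 kcal/mol in electronic energy above the separated molecules at B3LYP-D3(BJ)/6-31G(d)//B3LYP-D3(BJ)/def2-SVP in the gas phase. Next comes a level with another functional and another basis set, which gives a barrier of 21.9 kcal/mol in electronic energy above the separated molecules at PBE0-D3(BJ)/def2-TZVP//B3LYP-D3(BJ)/def2-SVP in the gas phase. Two levels remain, and they share one functional and differ in basis set. The first of them gives a barrier of 25.1 kcal/mol in electronic energy above the separated molecules at ωB97X-D/def2-SVP//B3LYP-D3(BJ)/def2-SVP in the gas phase. The second gives a barrier of 27.0 kcal/mol in electronic energy above the separated molecules at ωB97X-D/6-311+G(d,p)//B3LYP-D3(BJ)/def2-SVP in the gas phase.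

Now look at the far side of the step, the product against the reactants, taking the levels in the same order. We start from a reaction energy of -34.4 kcal/mol in electronic energy between the separate, relaxed molecules of the two sides at B3LYP-D3(BJ)/def2-SVP in the gas phase. Then comes a reaction energy of -34.9 kcal/mol in electronic energy between the separate, relaxed molecules of the two sides at B3LYP-D3(BJ)/6-31G(d)//B3LYP-D3(BJ)/def2-SVP in the gas phase. The third entry is a reaction energy of -37.4 kcal/mol in electronic energy between the separate, relaxed molecules of the two sides at PBE0-D3(BJ)/def2-TZVP//B3LYP-D3(BJ)/def2-SVP in the gas phase. The last pair consists of a reaction energy of -40.6 kcal/mol in electronic energy between the separate, relaxed molecules of the two sides at ωB97X-D/def2-SVP//B3LYP-D3(BJ)/def2-SVP in the gas phase and then a reaction energy of -35.8 kcal/mol in electronic energy between the separate, relaxed molecules of the two sides at ωB97X-D/6-311+G(d,p)//B3LYP-D3(BJ)/def2-SVP in the gas phase.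

That brings us to your second question, again level by level. Take the basis-set swap: set against B3LYP-D3(BJ)/def2-SVP, B3LYP-D3(BJ)/6-31G(d)//B3LYP-D3(BJ)/def2-SVP lowers the barrier, counted from the separated molecules, by 1.7 kcal/mol, both in electronic energy in the gas phase. For the level with the other functional, set against B3LYP-D3(BJ)/def2-SVP, PBE0-D3(BJ)/def2-TZVP//B3LYP-D3(BJ)/def2-SVP moves the barrier, counted from the separated molecules, by 0.0 kcal/mol, which counts as about the same, both in electronic energy in the gas phase. Moving to the remaining pair, set against B3LYP-D3(BJ)/def2-SVP, ωB97X-D/def2-SVP//B3LYP-D3(BJ)/def2-SVP raises the barrier, counted from the separated molecules, by 3.2 kcal/mol, both in electronic energy in the gas phase. Finally, set against B3LYP-D3(BJ)/def2-SVP, ωB97X-D/6-311+G(d,p)//B3LYP-D3(BJ)/def2-SVP raises the barrier, counted from the separated molecules, by 5.1 kcal/mol, both in electronic energy in the gas phase.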